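`N#CC[C:6]#[N+:9][S-:7].C[C:3](C)=[CH:2]OC(F)(F)F`

Look at what sits on the reacting atoms. On one side, C6 carries a cyanomethyl group and is tied through N9 to the terminal sulfur S7. On the other, C2 bears a hydrogen and the trifluoromethoxy group, and C3 bears two methyl groups. Here is the step as drawn: `N#CC[C:6]#[N+:9][S-:7].C[C:3](C)=[CH:2]OC(F)(F)F>>C[C:3]1(C)[S:7][N:9]=[C:6](CC#N)[C@H:2]1OC(F)(F)F`. The step drawn here, read from left to right, is a 1,3-dipolar cycloaddition of a nitrile sulfide to an alkene. You can read the changes straight off: C6-C2 and S7-C3 are new bonds, C6-N9 drops to a double bond, and C2-C3 drops to a single bond. The product holds a five-membered ring.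

What would a forecaster say from the structures alone? The forecaster reasoned that a nitrile sulfide should be a high-energy, weakly bound partner and should add fast. The forecaster argued that the trifluoromethyl group would leave the alkene only a modest donor. It expected the methyl groups on C3 and the ether group on C2 to cost some compression at the transition state. And the reaction energy? The forecaster expected two pi bonds to be traded for two sigma bonds with a gain in energy. It thought the weak sulfur-nitrogen linkage would give way to an ordinary ring. It expected the ring and the eclipsing of the methyl groups with the trifluoromethoxy group to eat part of that gain.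

How high is the barrier, then? Unless something else is named, an energy here is an electronic energy at ωB97M-V/def2-TZVP on geometries from B3LYP-D3(BJ)/def2-SVP in the gas phase, and a barrier is counted from the separated molecules. The calculation finds an 8.9 kcal/mol barrier in electronic energy above the separated molecules at ωB97M-V/def2-TZVP//B3LYP-D3(BJ)/def2-SVP in the gas phase. The blind forecast of 11.0 kcal/mol for the barrier in electronic energy above the separated molecules at ωB97M-V/def2-TZVP//B3LYP-D3(BJ)/def2-SVP in the gas phase came out 2.1 kcal/mol too high.

Now change the kind of energy. Add zero-point energy and you have a 9.5 kcal/mol barrier in electronic energy with zero-point energy above the separated molecules at ωB97M-V/def2-TZVP//B3LYP-D3(BJ)/def2-SVP in the gas phase. Next comes the enthalpy, with a 9.2 kcal/mol barrier in enthalpy above the separated molecules at ωB97M-V/def2-TZVP//B3LYP-D3(BJ)/def2-SVP in the gas phase. And free energy? Going from electronic energy to free energy (harmonic, 1 atm) at B3LYP-D3(BJ)/def2-SVP in the gas phase raises the barrier, counted from the separated molecules, by 13.6 kcal/mol. As a barrier, this comes to a 22.4 kcal/mol barrier in free energy (harmonic, 1 atm) above the separated molecules at ωB97M-V/def2-TZVP//B3LYP-D3(BJ)/def2-SVP in the gas phase. Change the treatment of the low modes and you arrive at a 23.5 kcal/mol barrier in free energy (low modes after Grimme, 1 atm) above the separated molecules at ωB97M-V/def2-TZVP//B3LYP-D3(BJ)/def2-SVP in the gas phase.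

The standard state of a free energy for dissolved species is a reference of unit molar concentration for every species, in place of a reference pressure. On that footing, the saddle point carries a 20.5 kcal/mol barrier in free energy (harmonic, 1 M) above the separated molecules at ωB97M-V/def2-TZVP//B3LYP-D3(BJ)/def2-SVP in the gas phase. With the low-mode treatment, you find a 21.6 kcal/mol barrier in free energy (low modes after Grimme, 1 M) above the separated molecules at ωB97M-V/def2-TZVP//B3LYP-D3(BJ)/def2-SVP in the gas phase.

Where does the step lead? The path ends with a -37.6 kcal/mol reaction energy in electronic energy between the minima at the two ends of the path at B3LYP-D3(BJ)/def2-SVP in the gas phase. The step shows a -47.6 kcal/mol reaction energy in electronic energy between the minima at the two ends of the path at ωB97M-V/def2-TZVP//B3LYP-D3(BJ)/def2-SVP in the gas phase. The two sides have a -56.3 kcal/mol reaction energy in electronic energy between the separate, relaxed molecules of the two sides at ωB97M-V/def2-TZVP//B3LYP-D3(BJ)/def2-SVP in the gas phase. The blind forecast of -44.0 kcal/mol for the reaction energy in electronic energy between the separate, relaxed molecules of the two sides at ωB97M-V/def2-TZVP//B3LYP-D3(BJ)/def2-SVP in the gas phase came out 12.3 kcal/mol too high.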